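A: At first sight the forecaster pictured a polarized sulfur-nitrogen linkage with negative character on the nitrogen.

B: Which step is this?

A: The drawn step is `C[C:1](=[CH2:2])[CH2:7][S@@:5](C)=[N:9]S(=O)(=O)c1ccco1>>C[C:1]([CH2:2][N:9](S(=O)(=O)c1ccco1)[S:5]C)=[CH2:7]`. As drawn, from left to right, this step is a [2,3] rearrangement of an allyl sulfilimine to an N-allyl sulfenamide.

B: What has to change in the drawing?

A: C2-N9 forms and C7-S5 breaks. C2-C1 and S5-N9 each drop to a single bond, and C1-C7 rises to a double bond. S5 keeps its methyl group and stays bonded to N9. N9 keeps the furan-sulfonyl group, and C1 carries the other methyl group.

B: What did the forecaster make of the barrier?

A: The forecaster reasoned that the furan-sulfonyl group would delocalize the charge on N9. That nitrogen should then be a weaker nucleophile, and the barrier should go up somewhat. The forecaster expected the methyl on C1 to stabilize the developing allylic character. From these points it guessed a figure for the barrier.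

B: And the look of the transition state?

A: The forecaster reasoned that the step should release energy, since a strong carbon-nitrogen single bond would replace a carbon-sulfur bond. It argued that the ylide polarization would be discharged as well. It concluded that the transition state should sit on the early side. The carbon-sulfur bond should be stretched moderately, and the carbon-nitrogen contact should still be long. The forecaster assigned a guessed distance to each of the two bonds.

B: Then let us go to the calculation, starting with the energies.

A: The level is ωB97M-V/def2-TZVP//B3LYP-D3(BJ)/def2-SVP in the gas phase, the energies are given in electronic energy and a barrier is counted from the reactant at its lowest located minimum, unless something else is named. Between the two ends of the step the calculation has a reaction energy of -16.8 kcal/mol in electronic energy between the reactant and the product, each at its lowest located minimum at ωB97M-V/def2-TZVP//B3LYP-D3(BJ)/def2-SVP in the gas phase. The climb on the way there is a barrier that comes to 21.3 kcal/mol in electronic energy above the reactant at its lowest located minimum at ωB97M-V/def2-TZVP//B3LYP-D3(BJ)/def2-SVP in the gas phase. The blind forecast of 21.0 kcal/mol for the barrier in electronic energy above the reactant at its lowest located minimum at ωB97M-V/def2-TZVP//B3LYP-D3(BJ)/def2-SVP in the gas phase proved 0.3 kcal/mol too low, which counts as a hit.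

B: How many stages does the path have?

A: The path runs in one stage.

B: Take the breaking bond next.

A: The reactant has C7-S5 at 1.88 Å at the reactant end of the path. The optimised saddle structure has C7-S5 at 2.42 Å at the transition state. The forecast of 2.30 Å for C7-S5 proved 0.12 Å too short, which counts as a hit.

B: And the new contact to nitrogen?

A: That same structure shows C2-N9 at 2.35 Å. The forecast of 2.25 Å for C2-N9 proved 0.10 Å too short, which counts as a hit.

B: How far have the bonds come by that point?

A: By bond order is meant the Wiberg bond order in the IAO basis, by charge the IAO charge, at B3LYP-D3(BJ)/def2-SVP. The structure has C2-N9 with a bond order of 0.25 at the transition state and C7-S5 with a bond order of 0.38. C2-N9 has covered 25% of the way to its product bond order, and C7-S5 has covered 54% of the way to its product bond order.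

B: What does the average say?

A: The two forming and breaking bonds have made 39% of their change in bond order on average. The blind forecast that the transition state would be early holds: this is an early transition state.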